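As drawn, a tert-butyl carbonyl group stands on one alkene carbon, and hydrogens fill every other open position at the reacting carbons: `[CH2:9]=[S+:4][O-:2].CC(C)(C)C(=O)[CH:8]=[CH2:1]>>CC(C)(C)C(=O)[C@H:8]1[CH2:9][S:4][O:2][CH2:1]1`. As drawn, from left to right, this step is a 1,3-dipolar cycloaddition of a sulfine (a thiocarbonyl oxide) to an alkene. The sulfine, `[CH2:9]=[S+:4][O-:2]`, is a chain of three heavy atoms, C9, S4 and O2. C9 is a methylene end joined by a double bond to S4, which carries a formal positive charge. O2 is the terminal atom at the other end of the chain, joined to S4 by a single bond, and it carries a formal negative charge. The alkene, `[CH2:1]=[CH:8]C(=O)C(C)(C)C`, is a vinyl ketone. Its double bond runs between C8 and C1: C1 is a terminal methylene, and C8 bears one hydrogen and the carbonyl carbon, whose other substituent is the tert-butyl group. Two bonds form, each between an end of the three-atom chain and an alkene carbon. C9-C8 joins the methylene end of the sulfine to the alkene carbon that bears the ketone group, and O2-C1 joins the terminal oxygen to the methylene end of the alkene. C9-S4 drops to a single bond, and C8-C1 drops to a single bond. S4-O2 is drawn as a single bond on both sides. The transition state is exo, with the ketone carbonyl group s-cis to the reacting C8-C1 double bond, and at this saddle point the reacting atoms form a ring of five atoms. The product, `CC(C)(C)C(=O)[C@@H:8]1[CH2:1][O:2][S:4][CH2:9]1`, holds a new five-membered ring in which sulfur and oxygen are neighbours, carries no formal charges, and has C8 as a stereocentre bearing the ketone group. On geometries from B3LYP-D3(BJ)/def2-SVP throughout: electronic energies in the gas phase, with barriers from the separated molecules. This step's barrier is 6.1 kcal/mol at B3LYP-D3(BJ)/def2-SVP and 14.0 kcal/mol at B3LYP-D3(BJ)/def2-TZVP: it moves by +7.9 kcal/mol. For that change the class's median is +9.3 kcal/mol over 423 steps computed alike; eight of ten lie between +7.8 kcal/mol and +11.0 kcal/mol; this step lies inside that span. The barrier at B3LYP-D3(BJ)/def2-SVP with the class's median added came within 1.7 kcal/mol of the barrier at B3LYP-D3(BJ)/def2-TZVP in eight of ten or more of these steps: allow for as much on a next step of the class. Tried on this step: 15.4 kcal/mol expected, 14.0 kcal/mol found at B3LYP-D3(BJ)/def2-TZVP: off by 1.4 kcal/mol, inside the allowance.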